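Shown `C([c:5]1[cH:1][c:6](ccc1)OCc1ccccc1)Nc1cccc(c1)C(=O)O.[CH3:2]>>c1cccc(CO[C:6]2=CC=C[C:5]([C@H:1]2[CH3:2])CNc2cccc(C(=O)O)c2)c1`, the forecaster thought that the new carbon-carbon bond would more than repay what the ring gives up, and that the step should be clearly exothermic. As drawn, the step is an addition of a small carbon radical to a carbon of a six-membered aromatic ring. The drawing places C1, which bears hydrogen, between C5 with the aminomethyl arm and C6 with the benzyloxy group.

What would one have to weigh to estimate the barrier from these structures alone? The forecaster reasoned that methyl would behave as a nearly neutral radical and that polar effects should be small. The natural yardstick should be addition to a plain benzene ring. Spin in the adduct should fall on C5 and C6. The alkyl arm and the oxygen lone pair should each stabilise that developing radical a little and should lower the barrier slightly. What of the groups on both sides of C1? The forecaster judged that penalty to be small, since the radical would be small and would approach nearly perpendicular to the ring. Dispersion attraction to the large substrate should also lower the transition state slightly. The forecaster concluded that these effects would roughly cancel and that the barrier should lie close to the benzene value. And the forming bond? The forecaster argued that so exothermic a step should have an early transition state, with a long C1-C2 distance.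

Before any energy can be weighed, one has to know what kind of energy it is: barriers count from the separated molecules, in gas-phase electronic energy. Behind the energies and coordinates stands a neural network potential named OrbMol v2.

How high is the climb, then? The calculation puts it at a barrier of 7.4 kcal/mol. The blind guess of 8.0 kcal/mol for the barrier came out 0.6 kcal/mol too high. One starting conformer lies behind the barrier.

What is the balance of the whole step? It comes out as a reaction energy of -16.9 kcal/mol, between the separated, relaxed molecules of both sides.

Energies alone leave the geometry open, so the structures need checking one at a time. What do the two ring bonds at C1 look like in the reactant? The reactant has a C5-C1 separation of 1.39 Å at the start of the path and C6-C1 measuring 1.39 Å at the reactant end. And on the other side of the reaction? The product has a C5-C1 separation of 1.50 Å at the product end of the path, C6-C1 measuring 1.50 Å at the path's product end and C1-C2 measuring 1.55 Å at the path's end.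

That leaves the saddle point, the one picture no drawing supplies. The ring there shows a C5-C1 distance of 1.41 Å in the transition structure and C6-C1 measuring 1.41 Å in the transition state. How far apart do the two reacting carbons stand in that same picture? The transition state has a C1-C2 distance of 2.18 Å at the transition state. The guess of 2.30 Å for C1-C2 turned out 0.12 Å too long. The potential approximates ωB97M-V in def2-TZVPD. A shift fitted to DFT on related steps raised the energy of the separated reactants by four tenths of a kcal/mol.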